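Reading the drawing first: in `[F:2][C:7][F:8]`, C7 is a divalent carbon with only F2 and F8 on it. In `CC(C)(C=O)[C:1]#[CH:9]`, the triple bond runs between C1 and C9. C9 is the terminal carbon and bears one hydrogen. C1 bears a quaternary carbon carrying two methyl groups and a formyl group, so the formyl carbon lies two bonds from C1.

The step drawn here, read from left to right, is an addition of a singlet carbene to an alkyne (a cyclopropene forms).

Note to self on the bonds: C7 is the carbon that picks up two new partners, the two alkyne carbons. C7-C9 forms and C7-C1 forms in the same step. C9-C1, drawn triple in the alkyne, is drawn double in the product. New in `CC(C)(C=O)[C:1]1=[CH:9][C:7]1([F:2])[F:8]` is a three-membered ring of C1, C7 and C9, with C7 now a ring carbon bearing F2 and F8, C9 a ring carbon bearing one hydrogen, and C1 a ring carbon bearing the quaternary carbon.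

Electronic energies in the gas phase, barriers from the separated molecules; both levels on geometries from B3LYP-D3(BJ)/def2-SVP. +2.9 kcal/mol: by so much this step's barrier moves from B3LYP-D3(BJ)/def2-SVP, 6.1 kcal/mol, to B3LYP-D3(BJ)/def2-TZVP, 9.0 kcal/mol. The median move among 112 steps of its class computed alike is +2.9 kcal/mol; eight of ten moves range from +2.1 kcal/mol to +3.5 kcal/mol: this step lies inside that span. Take the barrier at B3LYP-D3(BJ)/def2-SVP of a next step computed alike and add the median of its class; the barrier at B3LYP-D3(BJ)/def2-TZVP should lie within 0.8 kcal/mol of that: in eight of ten cases or more a counted step stayed within the allowance. Left as it stands, this step's 6.1 kcal/mol at B3LYP-D3(BJ)/def2-SVP lies 2.9 kcal/mol from its barrier at B3LYP-D3(BJ)/def2-TZVP; adding the median gives 9.0 kcal/mol and leaves 0.0 kcal/mol: within the allowance. This step belongs to the 112 steps counted.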